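The bonds to be made in `CC[c:1]1o[cH:2][cH:9][cH:5]1.Clc1ccccc1[CH:6]=[O:3]>>CC[C@:1]12O[C@H:2]([CH:9]=[CH:5]1)[O:3][C@@H:6]2c1ccccc1Cl` are C1-C6 and C2-O3. No bond of the drawing breaks outright. C6-O3 drops to a single bond, C1-C5 drops to a single bond and C9-C2 drops to a single bond, while C5-C9 rises to a double bond.

Which atoms are these? C1 is the ring carbon that bears the ethyl group, and C2 is the other carbon beside the ring oxygen. C6 is the aldehyde carbon, bonded to the chlorophenyl group, and O3 is the aldehyde oxygen. In the product, C1 and C2 are linked three ways: through the ring oxygen, through C5 and C9, and through C6 and O3.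

As drawn, from left to right, this step is a hetero-Diels-Alder reaction of a diene with a heterodienophile.

Where does the geometry come from? The saddle point and the minima on both sides were optimised at B3LYP-D3(BJ)/def2-SVP, the geometry's own level. At the saddle point the reacting atoms form a ring of six atoms, and the shape is endo. Every other level here is a single point on those geometries. Two questions stay open: what does each of those levels do to the barrier, and how high is the barrier at each one?

The setting, unless another is named: electronic energy, B3LYP-D3(BJ)/def2-SVP, the gas phase, with a barrier measured from the separated molecules.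

What does a switch to ωB97M-V/def2-TZVP do to the barrier? With B3LYP-D3(BJ)/def2-SVP as the reference, ωB97M-V/def2-TZVP//B3LYP-D3(BJ)/def2-SVP moves the barrier, counted from the separated molecules, by no more than 0.8 kcal/mol, in electronic energy in the gas phase: the two values count as about the same.

And a switch to ωB97X-D/6-311+G(d,p)? With B3LYP-D3(BJ)/def2-SVP as the reference, ωB97X-D/6-311+G(d,p)//B3LYP-D3(BJ)/def2-SVP gives a barrier, counted from the separated molecules, that is 2.3 kcal/mol higher, in electronic energy in the gas phase.

How high, then, is the barrier itself? Level after level on the same structures (the saddle point and the minima on both sides, from B3LYP-D3(BJ)/def2-SVP), the barrier in electronic energy above the separated molecules in the gas phase reads 21.4 kcal/mol at B3LYP-D3(BJ)/def2-SVP, 22.2 kcal/mol at ωB97M-V/def2-TZVP and 23.7 kcal/mol at ωB97X-D/6-311+G(d,p).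

One question is left: where does the bridged product `CC[C@]12C=C[C@H](O[C@@H]1c1ccccc1Cl)O2` stand against the two starting molecules `CCc1ccco1` and `O=Cc1ccccc1Cl`? The calculation gives a reaction energy of 6.2 kcal/mol in electronic energy between the separate, relaxed molecules of the two sides at B3LYP-D3(BJ)/def2-SVP in the gas phase. Beside it stand a reaction energy of 1.1 kcal/mol in electronic energy between the separate, relaxed molecules of the two sides at ωB97M-V/def2-TZVP//B3LYP-D3(BJ)/def2-SVP in the gas phase and a reaction energy of 3.7 kcal/mol in electronic energy between the separate, relaxed molecules of the two sides at ωB97X-D/6-311+G(d,p)//B3LYP-D3(BJ)/def2-SVP in the gas phase.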